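Question: in `[H]/N=[CH:9]/OC[C:1]#[N:3]>>[H]/N=[C:9]1/OC[C-:1]=[NH+:3]1`, whose charge changes most toward negative on the way to the transition state, that of the cyano carbon or that of another atom of the reacting groups?

Answer. As drawn, the reactant is an open chain: an imidate carbon bearing a hydrogen, an imine nitrogen and an oxygen, which a methylene group links to a cyano group. The product is a five-membered ring. N3-H9 forms, C9-N3 forms and C9-H9 breaks.

In e, and in the order reactant end of the path, transition state, product end, the named atoms bear these IAO charges, at B3LYP-D3(BJ)/def2-SVP: C1 0.10, -0.03, -0.15; N3 -0.20, -0.27, -0.22; H9 0.09, 0.32, 0.28; C9 0.22, 0.14, 0.40.

C1 is the carbon of the cyano group, bonded to the methylene group on one side and to N3 on the other. In the calculation, the largest shift toward negative charge among the named atoms on the way to the transition state is C1's: 0.13 e. H9 is the hydrogen that the drawing places on the imidate carbon C9 in the reactant and on the ring nitrogen in the product. By the computed charges, among the named atoms H9 has become more positive by 0.23 e on the way to the transition state, more than any other.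

Bond by bond, the Wiberg order (IAO basis, at B3LYP-D3(BJ)/def2-SVP) at the reactant end of the path, the transition state, the product end: N3-H9 0.00, 0.81, 0.88; C9-N3 0.00, 0.36, 0.95; C9-H9 0.91, 0.06, 0.00; C1-N3 2.90, 2.15, 1.58.

C9 stands at one end of two of these bonds, the one to its hydrogen and the one to the cyano nitrogen that makes the ring. At the saddle point, among the bonds that form or break the one furthest along at the transition state is C9-H9, which breaks, at 94% of its change in bond order; the one least far along is C9-N3, which forms, at 38%. C1 is an end of neither bond: it sits next to C9-N3, being joined to N3, and lies elsewhere in the molecule than C9-H9. Over the bonds that form or break (N3-H9, C9-N3 and C9-H9), and not over those that only change their order, the synchronicity at the transition state comes to 0.75; at 1 all of them would have gone through the same share of their change in bond order.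

For the passage of H9 and the ring closure in the same step the calculation gives a barrier in electronic energy above the minimum at the reactant end of the path at ωB97M-V/def2-TZVP//B3LYP-D3(BJ)/def2-SVP in the gas phase that comes to 85.7 kcal/mol.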